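Let us begin with what the forecaster could see, and what not. It could see the two drawn molecules, the list of bonds that change, and the level and medium of the calculation. It could see no energy, no length and no bond order. You are in the same position for the next few minutes, so look at the structures with me.

Partner A is `[CH:2]#[N+:4][O-:5]`, which bears C2, N4 and O5, and partner B is `[CH2:9]=[CH:6]COC(=O)C=C`, which bears C6 and C9. Written with its labels, the whole change is `[CH:2]#[N+:4][O-:5].C=CC(=O)OC[CH:6]=[CH2:9]>>C=CC(=O)OC[C@H:6]1[O:5][N:4]=[CH:2][CH2:9]1`. What must happen? C2-C9 forms and O5-C6 forms, and the product `C=CC(=O)OC[C@@H]1CC=NO1` holds a ring of five atoms as drawn. Notice that partner B has two carbon-carbon double bonds. The one next to the ester carbonyl stands unchanged in the product.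

How did the forecaster get from there to a barrier? The forecaster reasoned that partner A is small and reactive, since only a hydrogen sits on its carbon end. It thought of the reacting alkene as an ordinary terminal one, and it thought the ester group would act only from one carbon away. The forecaster expected the cost to come from bending the linear partner A and from lost freedom of motion, which it thought would be partly paid already in the complex.

And the geometry? The forecaster expected the carbon-carbon contact to be the shorter of the two partial bonds. It reasoned that the carbon-oxygen bond would develop later at the substituted carbon. The forecaster argued that the reaction should release much energy and that both new bonds should still be long at the saddle point, so it expected that point to come early.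

Now to the calculation, beginning with the geometry. The path runs in one stage, and the reacting atoms form a ring of five atoms at the saddle point, which has a single imaginary frequency of 408i cm-1. How long is the carbon-carbon contact there? The optimised structure has C2-C9 at 2.21 Å at the transition state. On that distance, the forecast of 2.18 Å for C2-C9 is 0.03 Å shorter than the calculated value and counts as a hit. The other new contact comes next: the same structure shows O5-C6 at 2.42 Å. The forecast of 2.42 Å for O5-C6 is exactly the calculated value and counts as a hit. For scale, the finished ring has C2-C9 at 1.51 Å at the product end of the path and O5-C6 at 1.45 Å.

How far have the bonds come? One convention before you read on: by bond order is meant the Wiberg bond order in the IAO basis, by charge the IAO charge, at B3LYP-D3(BJ)/def2-SVP. In these terms C2-C9 stands at 30% of its change in bond order at the transition state, and O5-C6 stands at 20% of its change in bond order. For the pair, on average the two forming bonds stand at 25% of their change in bond order. As to where the saddle point lies on the path, the blind forecast that the transition state would be early holds: the transition state is early.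

What does it cost to reach this geometry? You need the convention for energies here: the level is ωB97M-V/def2-TZVP//B3LYP-D3(BJ)/def2-SVP in the gas phase and the energies are given in free energy (low modes after Grimme, 1 atm), unless something else is named; a barrier is counted from the complex of the two partners. Ask what each molecule pays to take up its shape at the saddle point, and the electronic distortion energy of partner B at B3LYP-D3(BJ)/def2-SVP in the gas phase, 3.6 kcal/mol, is smaller than that of partner A, 16.4 kcal/mol. At the far end of the path the calculation finds a -40.4 kcal/mol reaction energy in free energy (low modes after Grimme, 1 atm) between the minima at the two ends of the path at ωB97M-V/def2-TZVP//B3LYP-D3(BJ)/def2-SVP in the gas phase.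

How high, then, is the barrier itself? Several functionals were tried on one geometry: with the saddle point and the minima on both sides kept as optimised at B3LYP-D3(BJ)/def2-SVP, the barrier in free energy (low modes after Grimme, 1 atm) above the complex of the two partners in the gas phase comes to 15.0 kcal/mol at B3LYP-D3(BJ)/def2-SVP, 15.3 kcal/mol at B3LYP/6-31G(d), 15.9 kcal/mol at B3LYP-D3(BJ)/def2-TZVP, 15.4 kcal/mol at PBE0-D3(BJ)/def2-TZVP and 18.6 kcal/mol at ωB97M-V/def2-TZVP. Against the value that closes this series, the blind forecast of 21.0 kcal/mol for the barrier in free energy (low modes after Grimme, 1 atm) above the complex of the two partners at ωB97M-V/def2-TZVP//B3LYP-D3(BJ)/def2-SVP in the gas phase lies 2.4 kcal/mol over the calculated value.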